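Question: for the step `C[C:1]#[N:8].C[C:9](=O)[NH2:5]>>C[CH:9]=O.C[C-:1]=[N+:8]=[NH:5]`, what would somebody who sees only the structures forecast for the barrier, for the two breaking bonds and for the look of the transition state, and what does the calculation give?

The forecaster thought at once that nothing in these groups should make the step easy. The forecaster reasoned that the lone pair on the amide nitrogen spreads into the carbonyl group, so that the bond from that nitrogen to the carbonyl carbon would cost a great deal to break. It reasoned that the hydrogen would have to go over as something like a hydride, which an amide nitrogen should be reluctant to give up. The forecaster judged the nitrile nitrogen to be a poor place for a new bond. In the forecaster's view the charge-separated product, with only a methyl group beside its carbanion, would lie high above the reactants. From this the forecaster concluded that the transition state should look like the products. It expected a very high barrier, close to the reaction energy itself. It expected the bond from carbonyl carbon to nitrogen to be essentially severed at the saddle point, and it expected the bond from nitrogen to hydrogen to be considerably stretched there.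

Now the structures themselves. The reactants are the nitrile `C[C:1]#[N:8]` and the amide `C[C:9](=O)[NH2:5]`. The products are the aldehyde `C[CH:9]=O` and `C[C-:1]=[N+:8]=[NH:5]`. Between the two sides N5-N8 forms and C9-H5 forms, while N5-H5 breaks and C9-N5 breaks. The nitrogen N5 keeps one of its two hydrogens and is bonded to N8 in the product; the other hydrogen, H5, is bonded to C9 there.

The geometry of the saddle point comes next. The calculation gives lengths of 1.85 Å for N5-N8 and 1.19 Å for C9-H5 and 1.42 Å for N5-H5 and 2.22 Å for C9-N5 at the transition state. For what follows, by bond order is meant the Wiberg bond order in the IAO basis, by charge the IAO charge, at B3LYP-D3(BJ)/def2-SVP on the data set's geometries. At the two breaking bonds, the bond order of N5-H5 at the transition state, 0.29, and that of C9-N5, 0.28, are about the same. At the two forming bonds, the bond order of C9-H5 at the transition state, 0.62, is larger than that of N5-N8, 0.48. The bond inside the nitrile has a bond order of 2.75 for C1-N8 at the transition state.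

How far has each bond changed at the saddle point? For the bonds at the carbonyl carbon, C9-N5 has made 77% of its change in bond order, and C9-H5 has made 70% of its change in bond order. For the bonds at the amide nitrogen, N5-H5 has made 69% of its change in bond order, and N5-N8 has made 32% of its change in bond order. Set against the bond between the two nitrogens, at the transition state, N5-N8 is less advanced than C9-N5. Over the whole set, on average the four forming and breaking bonds stand at 62% of their change in bond order at the transition state.

The charges at the same geometry show N5 with a charge of -0.56 e and C9 with a charge of 0.31 e. The migrating hydrogen appears as H5 with a charge of 0.15 e.

The energies need a convention: unless something else is named, an energy here is an electronic energy at B3LYP-D3/TZVP in the gas phase, and a barrier is counted from the separate reactants, each as the data set optimised it on its own. Bond orders and charges are ours, at B3LYP-D3(BJ)/def2-SVP on the geometries of the RGD1 data set; the energies are that set's own, at B3LYP-D3/TZVP; the set assigned the saddle point to this reaction with a trained classifier, and it reports no path followed from it at a DFT level. For the forward direction the calculation gives a barrier in electronic energy at B3LYP-D3/TZVP in the gas phase (above the separate reactants, each as the data set optimised it on its own) that comes to 118.2 kcal/mol. The two sides differ by a reaction energy of 76.6 kcal/mol in electronic energy at B3LYP-D3/TZVP in the gas phase (between the molecules of the two sides, each as the data set optimised it on its own). For the back reaction the calculation gives a reverse barrier of 41.6 kcal/mol in electronic energy at B3LYP-D3/TZVP in the gas phase (above the separate products, each as the data set optimised it on its own).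

The verdicts follow, item by item. On the character of the saddle point: the blind forecast that the transition state would be late holds: the saddle point is late. On the bond from nitrogen to hydrogen: the blind forecast of 1.35 Å for N5-H5 at the transition state came out 0.07 Å too short, which counts as a hit. On the bond from carbonyl carbon to nitrogen: the forecast of 2.05 Å for C9-N5 came out 0.17 Å too short. On the height of the barrier: the blind forecast of 78.0 kcal/mol for the barrier in electronic energy at B3LYP-D3/TZVP in the gas phase (above the separate reactants, each as the data set optimised it on its own) came out 40.2 kcal/mol too low.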